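`CN1[CH2:1][C:3](c2ccc([N+](=O)[O-])cc2)=[C:4](C)[CH2:6]1>>Cn1[cH:1][c:3](-c2ccc([N+](=O)[O-])cc2)[c:4](C)[cH:6]1.[H][H]`

`CN1[CH2:1][C:3](Oc2ccccc2)=[C:4](C)[CH2:6]1>>Cn1[cH:1][c:3](Oc2ccccc2)[c:4](C)[cH:6]1.[H][H]`

The pair shown is made of two reactions of a single class: each time, from left to right as drawn, a loss of dihydrogen from a five-membered ring (a 1,4-elimination across the ring).

The single change between the two reactions is the group on C3: the 4-nitrophenyl member has a 4-nitrophenyl group there, attached through a ring carbon, and the phenoxy member has a phenoxy group, attached through its oxygen. The left-hand side of each reaction holds one molecule. Its five-membered ring consists of a nitrogen bearing a methyl group and the four carbons C1, C3, C4 and C6. C1 and C6 are the two ring carbons bonded to nitrogen, and each is a methylene carbon; H1 sits on C1 and H6 on C6. C3 and C4 are joined by the ring's double bond, and C4 bears a methyl group. The right-hand side holds two molecules: the ring, now with no hydrogen beyond one on each of C1 and C6, and dihydrogen. The new bond is H1-H6, while H1-C1 and C6-H6 are lost. Written with localised bonds, the product ring shows three further changes: C1-C3 rises to a double bond, C4-C6 rises to a double bond, and C3-C4 drops to a single bond. On each side the changed group stands on C3, an atom of C1-C3 and C3-C4, and next to C1. C6 lies two bonds from C3, through C4. In the 4-nitrophenyl member, the nitro group stands on the benzene ring opposite the attachment point. In the phenoxy member, the oxygen stands between C3 and the phenyl ring.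

Right-hand side less left-hand side, taken between the separate, relaxed molecules of the two sides: that is either member's reaction energy; only the medium changes; the reaction energies stay electronic and at B3LYP-D3(BJ)/def2-SVP; structures are not part of the comparison: reactants and products are the gas-phase ones in both media; which member has the lower, that is the more negative, reaction energy is said only for differences above 1.0 kcal/mol.

The 4-nitrophenyl member's reaction energy in the gas phase amounts to 5.0 kcal/mol, the phenoxy member's to 8.7 kcal/mol: a difference of 3.7 kcal/mol, and the 4-nitrophenyl member lies lower.

In a conductor-like polarizable continuum model of toluene, 4.0 kcal/mol is computed as the reaction energy of the 4-nitrophenyl member, 7.6 kcal/mol as that of the phenoxy member; the difference comes to 3.6 kcal/mol, and the lower value belongs to the 4-nitrophenyl member.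

Subtracting the 4-nitrophenyl member's reaction energy from the phenoxy member's gives the energy of a formal exchange: the phenoxy member's reaction forwards, the 4-nitrophenyl member's backwards.

On going from the gas phase to the conductor-like model of toluene the reaction energy of the 4-nitrophenyl member shifts by -1.0 kcal/mol, the one of the phenoxy member by -1.1 kcal/mol; with its sign, the difference is +3.7 kcal/mol before and +3.6 kcal/mol after the change, 0.1 kcal/mol apart.

For this class the count runs over 247 pairs, which draw on 215 reactions: one reaction energy shifts by 0.6 kcal/mol and a pair's difference by 0.1 kcal/mol (median sizes); in eight pairs out of ten the difference changes by 0.2 kcal/mol at most; of 97 pairs with a lower member in the gas phase, that member is still the lower in the conductor-like model of toluene in 94, the other one in none, and the call is too close in 3; this pair is one of the pairs counted for the class.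

Looking ahead to the next pair of this class, carry the difference in the gas phase over unchanged; eight times out of ten the difference in the conductor-like model of toluene lies within 0.2 kcal/mol of that; the ranking is kept in 94 of 97 ranked pairs; single reaction energies are shifted at least twice as much, 0.6 kcal/mol against 0.1 kcal/mol in the median; the accuracy of the continuum model is not what these counts test.

In this pair the difference changes by 0.1 kcal/mol, within the rule's 0.2 kcal/mol; the ranking is the same both times: the 4-nitrophenyl member lies lower in the gas phase and in the conductor-like model of toluene.

How often such an estimate holds was counted on some computed cases of the class; for further cases it may hold less often.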